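What actually happens at the reacting atoms in this step, and what should I take from its barrier?

Good question; let us take it slowly and begin with what sits on the reacting atoms, reading it straight from the drawing: `c1coc(C[C:8](Cc2ncco2)=[O+:4][O-:7])n1>>c1coc(C[C:8]2(Cc3ncco3)[O:7][O:4]2)n1`.

The step drawn here, read from left to right, is a closure of a carbonyl oxide to a dioxirane.

The reacting atoms are C8, O4 and O7. C8 carries no hydrogen: its three neighbours are O4, joined to it by a double bond, and two methylene carbons. O4 is bonded to C8 and to O7 and bears a formal positive charge. O7 is a terminal oxygen, bonded to O4 alone, and bears a formal negative charge. It stands two bonds away from C8, through O4.

Each methylene group leads on to a ring, and the two rings are drawn alike. Each has five atoms, one oxygen and one nitrogen among them, and the methylene group is attached to the ring carbon lying between those two atoms.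

Now ask what the drawing demands of the three reacting atoms. One bond forms in this step: C8-O7 forms, joining the carbon to the terminal oxygen. C8-O4 drops to a single bond.

What is new in the product is a three-membered ring of one carbon and two oxygens. C8 now bears O4, O7 and the two methylene groups, and neither oxygen carries a formal charge.

Both barriers start from the reactant at its lowest located minimum; B3LYP-D3(BJ)/def2-SVP, gas phase, is the level of geometries, harmonic frequencies and energies alike; in this class one molecule passes through the saddle point. Vibrations keep half a quantum each even at absolute zero: the zero-point energy; its change on the way to the saddle point goes into the barrier. For this step the calculation gives 23.5 kcal/mol in electronic energy and 22.5 kcal/mol with zero-point energy: its correction is -1.0 kcal/mol. Among 32 steps of this class the correction runs from -1.4 kcal/mol to -0.7 kcal/mol in four cases of five, with -0.9 kcal/mol as its median; the step told here lies inside that range. Expect a further step's barrier with zero-point energy to be its electronic barrier less 0.9 kcal/mol, with a margin of 0.5 kcal/mol, as in at least four of five counted steps of the class. Applied here the rule yields 22.6 kcal/mol, the calculation 22.5 kcal/mol; that leaves 0.1 kcal/mol, which is inside the margin.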